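The first reactant, `c1ccc([C:1]#[N+:4][S-:7])cc1`, carries a phenyl ring on C1. That carbon is drawn with a triple bond to N4, which bears a formal positive charge, and N4 is joined to S7, which bears a formal negative charge. The second reactant, `CCCC[C:3]#[CH:5]`, is a terminal alkyne: a butyl chain sits on C3, and C5 carries only hydrogen besides its triple bond to C3. The product as drawn is `CCCC[c:3]1[s:7][n:4][c:1](-c2ccccc2)[cH:5]1`. Two bonds form, C1-C5 and S7-C3, and a five-membered ring closes that holds C1, N4, S7, C3 and C5 in that order around its perimeter. The phenyl ring stays on C1, next to N4, and the butyl chain stays on C3, next to S7, with the hydrogen-bearing C5 between the two substituted carbons.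

The step drawn here, read from left to right, is a 1,3-dipolar cycloaddition of a nitrile sulfide to an alkyne.

The saddle point and the minima on both sides were optimised at B3LYP-D3(BJ)/def2-SVP, and each further level discussed here is a single point on those geometries. Two questions remain open. How high is the barrier for this step, and what becomes of that figure when the level is exchanged? The discussion concerns this one saddle point and these levels alone. Unless something else is named, barriers are counted from the separated molecules and given in electronic energy, in the gas phase, at B3LYP-D3(BJ)/def2-SVP.

Consider first the level that keeps the basis set of the optimisation and exchanges the functional. Set against B3LYP-D3(BJ)/def2-SVP, ωB97X-D/def2-SVP//B3LYP-D3(BJ)/def2-SVP raises the barrier, counted from the separated molecules, by 3.7 kcal/mol; both barriers are in electronic energy in the gas phase. The next level keeps that second functional and exchanges the basis set as well. Set against B3LYP-D3(BJ)/def2-SVP, ωB97X-D/6-311+G(d,p)//B3LYP-D3(BJ)/def2-SVP raises the barrier, counted from the separated molecules, by 5.6 kcal/mol; both barriers are in electronic energy in the gas phase.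

What, then, are the barriers themselves? For the level of the geometry, the calculation arrives at a barrier of 7.4 kcal/mol at B3LYP-D3(BJ)/def2-SVP in the gas phase, in electronic energy, above the separated molecules. Beside it stands a barrier of 11.1 kcal/mol at ωB97X-D/def2-SVP//B3LYP-D3(BJ)/def2-SVP in the gas phase, in electronic energy, above the separated molecules. The third figure is a barrier of 13.0 kcal/mol at ωB97X-D/6-311+G(d,p)//B3LYP-D3(BJ)/def2-SVP in the gas phase, in electronic energy, above the separated molecules.

There remains the energy of the whole step, from the two reactants to the ring. The computed figure for the geometry's own level is a reaction energy of -80.3 kcal/mol at B3LYP-D3(BJ)/def2-SVP in the gas phase, in electronic energy, between the separate, relaxed molecules of the two sides. Next to it comes a reaction energy of -86.7 kcal/mol at ωB97X-D/def2-SVP//B3LYP-D3(BJ)/def2-SVP in the gas phase, in electronic energy, between the separate, relaxed molecules of the two sides. The series closes with a reaction energy of -81.9 kcal/mol at ωB97X-D/6-311+G(d,p)//B3LYP-D3(BJ)/def2-SVP in the gas phase, in electronic energy, between the separate, relaxed molecules of the two sides.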